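Three bonds have to change in `CO[CH:5](OC)[C:6](=[O:3])[N-:2][N+:8](C)(C)C>>CO[CH:5](OC)[N:2]=[C:6]=[O:3].C[N:8](C)C`: C5-N2 forms, while C5-C6 and N2-N8 break. As drawn, from left to right, this step is a Curtius-type rearrangement of an N-acyl aminimide, the carbon group passing from the acyl carbon to nitrogen as the tertiary amine leaves. In the reactant `CO[CH:5](OC)[C:6](=[O:3])[N-:2][N+:8](C)(C)C`, C6 carries O3 and N2, N2 carries the negative formal charge, and N8 carries the positive one along with three methyl groups. C5 bears two methoxy groups and a hydrogen, and it has no bond to N2 at this end of the path. At the other end, N2 is bonded to both C5 and C6, and C6-N2 rises to a double bond. N8 has gone, and both products are neutral as drawn.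

How high is the saddle point between these two ends? And what happens to that height when the kind of energy, the level or the medium is changed?

To attach a number to the height, what follows is electronic energy at ωB97M-V/def2-TZVP on geometries from B3LYP-D3(BJ)/def2-SVP in the gas phase wherever nothing else is named, with each barrier counted from the reactant at its lowest located minimum. This step carries a barrier in electronic energy above the reactant at its lowest located minimum at ωB97M-V/def2-TZVP//B3LYP-D3(BJ)/def2-SVP in the gas phase that comes to 33.4 kcal/mol.

Bare electronic energy opens a series of kinds of energy, all quoted for one and the same saddle point. Zero-point energy is the vibrational energy that a molecule retains even at absolute zero. Counted with this term, the step shows a barrier in electronic energy with zero-point energy above the reactant at its lowest located minimum at ωB97M-V/def2-TZVP//B3LYP-D3(BJ)/def2-SVP in the gas phase that comes to 30.1 kcal/mol. Going from electronic energy to electronic energy with zero-point energy at B3LYP-D3(BJ)/def2-SVP in the gas phase lowers the barrier, counted from the reactant at its lowest located minimum, by 3.3 kcal/mol. Enthalpy is the next kind, and here the step shows a barrier in enthalpy above the reactant at its lowest located minimum at ωB97M-V/def2-TZVP//B3LYP-D3(BJ)/def2-SVP in the gas phase that comes to 30.9 kcal/mol. Going from electronic energy to enthalpy at B3LYP-D3(BJ)/def2-SVP in the gas phase lowers the barrier, counted from the reactant at its lowest located minimum, by 2.5 kcal/mol. Free energy comes after it, with a barrier in free energy (harmonic, 1 atm) above the reactant at its lowest located minimum at ωB97M-V/def2-TZVP//B3LYP-D3(BJ)/def2-SVP in the gas phase that comes to 29.2 kcal/mol. Going from electronic energy to free energy (harmonic, 1 atm) at B3LYP-D3(BJ)/def2-SVP in the gas phase lowers the barrier, counted from the reactant at its lowest located minimum, by 4.2 kcal/mol. The treatment of the low modes is a further choice, and it brings a barrier in free energy (low modes after Grimme, 1 atm) above the reactant at its lowest located minimum at ωB97M-V/def2-TZVP//B3LYP-D3(BJ)/def2-SVP in the gas phase that comes to 29.1 kcal/mol. The standard state closes the series. The harmonic treatment then gives a barrier in free energy (harmonic, 1 M) above the reactant at its lowest located minimum at ωB97M-V/def2-TZVP//B3LYP-D3(BJ)/def2-SVP in the gas phase that comes to 29.2 kcal/mol, and the low-mode treatment gives a barrier in free energy (low modes after Grimme, 1 M) above the reactant at its lowest located minimum at ωB97M-V/def2-TZVP//B3LYP-D3(BJ)/def2-SVP in the gas phase that comes to 29.1 kcal/mol.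

Now the geometries stay as they are and the method changes. With the saddle point and the minima on both sides kept as optimised at B3LYP-D3(BJ)/def2-SVP, the barrier in electronic energy above the reactant at its lowest located minimum in the gas phase comes to 25.4 kcal/mol at B3LYP-D3(BJ)/def2-SVP, 23.1 kcal/mol at B3LYP/6-31G(d), 34.2 kcal/mol at M06-2X/6-31G(d) and 33.4 kcal/mol at ωB97M-V/def2-TZVP. Two of these entries can be set against the method that supplied the geometries. On the one side, in electronic energy in the gas phase, the change from B3LYP-D3(BJ)/def2-SVP to B3LYP/6-31G(d)//B3LYP-D3(BJ)/def2-SVP lowers the barrier, counted from the reactant at its lowest located minimum, by 2.3 kcal/mol. On the other, in electronic energy in the gas phase, the change from B3LYP-D3(BJ)/def2-SVP to M06-2X/6-31G(d)//B3LYP-D3(BJ)/def2-SVP raises the barrier, counted from the reactant at its lowest located minimum, by 8.8 kcal/mol.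

Two solvents remain, each treated with two continuum models. Going from the gas phase to a conductor-like polarizable continuum model of acetonitrile at B3LYP-D3(BJ)/def2-SVP, in electronic energy, raises the barrier, counted from the reactant at its lowest located minimum, by 5.6 kcal/mol, and going from the gas phase to the SMD (solvation model based on density) continuum model of acetonitrile at B3LYP-D3(BJ)/def2-SVP, in electronic energy, raises the barrier, counted from the reactant at its lowest located minimum, by 5.3 kcal/mol. Going from the gas phase to a conductor-like polarizable continuum model of toluene at B3LYP-D3(BJ)/def2-SVP, in electronic energy, raises the barrier, counted from the reactant at its lowest located minimum, by 3.1 kcal/mol, and going from the gas phase to the SMD (solvation model based on density) continuum model of toluene at B3LYP-D3(BJ)/def2-SVP, in electronic energy, raises the barrier, counted from the reactant at its lowest located minimum, by 2.2 kcal/mol.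

Beyond the saddle point, the path leads to `COC(N=C=O)OC` and `CN(C)C`. The step has a reaction energy of -35.2 kcal/mol in electronic energy between the minima at the two ends of the path at B3LYP-D3(BJ)/def2-SVP in the gas phase. It also has a reaction energy of -31.7 kcal/mol in electronic energy between the minima at the two ends of the path at ωB97M-V/def2-TZVP//B3LYP-D3(BJ)/def2-SVP in the gas phase.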